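What can be said before any energy is asked for? In `O=C([C:3]#[N+:2][S-:7])C(F)(F)F` the carbon C3 is bonded to N2 and also carries a carbonyl group, and that carbonyl group bears a trifluoromethyl group. The formal charges stand on the next two atoms of the chain: positive on N2, negative on S7, the terminal atom. The partner `[O:6]=[C:9]1CCOCC1` is a six-membered ring with one ring oxygen. Its carbonyl carbon C9 is bonded to two methylene groups and to O6. The step as drawn is `O=C(C(F)(F)F)[C:3]#[N+:2][S-:7].C1C[C:9](=[O:6])CCO1>>O=C(C(F)(F)F)[C:3]1=[N:2][S:7][C:9]2(CCOCC2)[O:6]1`. Two bonds form, C3-O6 and S7-C9. O6-C9 drops to a single bond, and C3-N2 is drawn triple on the left and double on the right. The new ring of the product has five atoms and shares one carbon with the old six-membered ring. The step drawn here, read from left to right, is a 1,3-dipolar cycloaddition of a nitrile sulfide to a carbonyl group.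

Three things have to be known. How high is the barrier, from what zero is it counted, and how firmly does the number stand when the level is changed? A barrier quoted without its convention says nothing, and the convention here is this: barriers are counted from the separated molecules; unless something else is named they are given in electronic energy, in the gas phase, at ωB97M-V/def2-TZVP//B3LYP-D3(BJ)/def2-SVP. For this saddle point the calculation finds a barrier of 7.2 kcal/mol in electronic energy above the separated molecules at ωB97M-V/def2-TZVP//B3LYP-D3(BJ)/def2-SVP in the gas phase.

Is that the only honest starting point? The two partners also form a complex, and the minimum at the reactant end of the path is a zero of its own. The same saddle point then carries a barrier of 15.5 kcal/mol in electronic energy above the complex of the two partners at ωB97M-V/def2-TZVP//B3LYP-D3(BJ)/def2-SVP in the gas phase.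

How far apart do the two zeros lie on the level of the geometry itself? Counted from the complex of the two partners the barrier in electronic energy at B3LYP-D3(BJ)/def2-SVP in the gas phase is 10.4 kcal/mol higher than counted from the separated molecules. Keep basis-set superposition in mind: with a double-zeta basis, partners that sit close use each other's basis functions, so the complex and the saddle point both come out a few kcal/mol too low relative to the separated molecules.

The next doubt concerns the level. What becomes of the number when the structures stay as they are and only the energy evaluation changes? On the geometries optimised at B3LYP-D3(BJ)/def2-SVP, the saddle point's and those of the minima on both sides, the barrier in electronic energy above the separated molecules in the gas phase comes to 4.1 kcal/mol at B3LYP-D3(BJ)/def2-SVP, 3.4 kcal/mol at B3LYP-D3(BJ)/6-31G(d), 9.6 kcal/mol at M06-2X/def2-TZVP, 7.3 kcal/mol at PBE0-D3(BJ)/def2-TZVP and 7.2 kcal/mol at ωB97M-V/def2-TZVP.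

Each of these can be held against the geometry's own level. For the smaller basis, in electronic energy in the gas phase, the change from B3LYP-D3(BJ)/def2-SVP to B3LYP-D3(BJ)/6-31G(d)//B3LYP-D3(BJ)/def2-SVP moves the barrier, counted from the separated molecules, by 0.7 kcal/mol, which counts as about the same. The next comparison is this one: in electronic energy in the gas phase, the change from B3LYP-D3(BJ)/def2-SVP to M06-2X/def2-TZVP//B3LYP-D3(BJ)/def2-SVP raises the barrier, counted from the separated molecules, by 5.5 kcal/mol. The remaining one reads alike: in electronic energy in the gas phase, the change from B3LYP-D3(BJ)/def2-SVP to PBE0-D3(BJ)/def2-TZVP//B3LYP-D3(BJ)/def2-SVP raises the barrier, counted from the separated molecules, by 3.2 kcal/mol.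

One question is left: where does the path end?

The step has a reaction energy in electronic energy between the minima at the two ends of the path at ωB97M-V/def2-TZVP//B3LYP-D3(BJ)/def2-SVP in the gas phase that comes to -34.6 kcal/mol. It also has a reaction energy in electronic energy between the minima at the two ends of the path at B3LYP-D3(BJ)/def2-SVP in the gas phase that comes to -23.3 kcal/mol.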